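Which groups sit at the reacting atoms of the step `CC(C)[C:1]#[C:4][CH2:9][O:8][S@:6](C)=O>>CC(C)[C:1](=[C:4]=[CH2:9])[S@@:6](C)(=O)=[O:8]`, and which bonds change between those atoms? The step drawn here, read from left to right, is a [2,3] rearrangement of a propargyl sulfinate to an allenyl sulfone. In the reactant `CC(C)[C:1]#[C:4][CH2:9][O:8][S@:6](C)=O`, an isopropyl group sits on C1, one end of the triple bond C1-C4. The other end, C4, carries the methylene carbon C9, which bears O8. O8 joins C9 to the sulfur S6, and S6 also carries a methyl group and an unlabelled, doubly bonded oxygen. C1 bears no hydrogen, and C9 bears two. The new bond C1-S6 forms, linking the sulfur to the carbon with the isopropyl group. C9-O8 breaks. C1-C4 drops to a double bond. C4-C9 rises to a double bond, and O8-S6 rises to a double bond. In the product `[CH2:9]=[C:4]=[C:1](C(C)C)[S:6](C)(=O)=[O:8]`, C1 carries the isopropyl group and S6, and C9 is the methylene end of the allene. S6 there bears the methyl group and two doubly bonded oxygens. At the saddle point, C1, C4, C9, O8 and S6 form a ring of five atoms. Every structure stays as optimised in the gas phase; a solvent model changes the energy alone; barriers are told in electronic energy, at B3LYP-D3(BJ)/def2-SVP; a barrier is counted from the reactant at its lowest located minimum. This step's barrier stands at 33.6 kcal/mol in the gas phase and at 31.5 kcal/mol in a conductor-like polarizable continuum model of acetonitrile; the shift with the change of medium is -2.1 kcal/mol. Looking at all 79 counted steps of this class, the median of the shifts is -1.9 kcal/mol, and -3.1 kcal/mol to -1.3 kcal/mol is the span of eight in ten; this step belongs to those counted and lies within that span. When a further step of the class is taken up, the estimate of the barrier in the conductor-like model of acetonitrile is the value in the gas phase less 1.9 kcal/mol, in most cases within 1.2 kcal/mol, the farthest that the span runs from its median; the margin takes up the spread of the shift: how near a continuum model comes to a real solvent is another matter; at 1.2 kcal/mol the margin is over half of the median's 1.9 kcal/mol: the rule says which way the barrier shifts rather than how far. Worked through for this step, 33.6 kcal/mol less 1.9 kcal/mol equals 31.7 kcal/mol, beside 31.5 kcal/mol computed in the conductor-like model of acetonitrile; the gap, 0.2 kcal/mol, lies inside the margin; without the 1.9 kcal/mol of the rule the gap is 2.1 kcal/mol.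

How often such an estimate holds was counted on some computed cases of the class; for further cases it may hold less often.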